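`CC(=O)[C:1](C(C)=O)=[S+:2][O-:7].CS[CH:9]=[CH2:5]`

Notes to self: one saddle point, several levels. The bonds to make are C1-C9 and O7-C5, in this step as drawn: `CC(=O)[C:1](C(C)=O)=[S+:2][O-:7].CS[CH:9]=[CH2:5]>>CS[C@H:9]1[C:1](C(C)=O)(C(C)=O)[S:2][O:7][CH2:5]1`. The step drawn here, read from left to right, is a 1,3-dipolar cycloaddition of a sulfine (a thiocarbonyl oxide) to an alkene.

On the left, C1 carries two acetyl groups and a double bond to S2. S2 has a formal plus charge and holds O7, which has a formal minus charge. The partner, `[CH2:5]=[CH:9]SC`, has its double bond between C9 and C5, and the methylthio group stands on C9. C9 ends up bonded to C1, and C5 ends up bonded to O7. C1-S2 drops to a single bond, and C9-C5 drops to a single bond. The product ring, as drawn, has five members: C1, S2, O7, C5 and C9, in that order around. Both acetyl groups stay on C1, and both formal charges are gone.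

The geometries come from B3LYP-D3(BJ)/def2-SVP in gas phase: the saddle point and the minima on both sides were optimised there. At that saddle point the reacting atoms form a ring of five atoms, and its shape is endo. Every other level here is a single point on those geometries. What I want from this page: how high is the barrier at each level, what is the reaction energy at each, and how far does each level stand from the geometry's own?

Unless the sentence names something else, read every energy as electronic energy at B3LYP-D3(BJ)/def2-SVP in the gas phase and every barrier as measured from the separated molecules. Start with the geometry's own level, which gives a 4.9 kcal/mol barrier at B3LYP-D3(BJ)/def2-SVP in the gas phase, in electronic energy, above the separated molecules. With the same basis set and the dispersion term left off, the calculation comes to a 16.9 kcal/mol barrier at B3LYP/def2-SVP//B3LYP-D3(BJ)/def2-SVP in the gas phase, in electronic energy, above the separated molecules. Keeping the dispersion term and changing the basis set gives a 14.5 kcal/mol barrier at B3LYP-D3(BJ)/def2-TZVP//B3LYP-D3(BJ)/def2-SVP in the gas phase, in electronic energy, above the separated molecules. Two single points remain, both with another functional. The first of them gives a 10.5 kcal/mol barrier at M06-2X/6-31G(d)//B3LYP-D3(BJ)/def2-SVP in the gas phase, in electronic energy, above the separated molecules. The second comes to an 18.2 kcal/mol barrier at M06-2X/def2-TZVP//B3LYP-D3(BJ)/def2-SVP in the gas phase, in electronic energy, above the separated molecules.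

Now the step as a whole, from the two separate reactants to the separate product. The geometry's own level has a reaction energy of -41.4 kcal/mol at B3LYP-D3(BJ)/def2-SVP in the gas phase, in electronic energy, between the separate, relaxed molecules of the two sides. Its counterpart with the dispersion term left off has a reaction energy of -29.9 kcal/mol at B3LYP/def2-SVP//B3LYP-D3(BJ)/def2-SVP in the gas phase, in electronic energy, between the separate, relaxed molecules of the two sides. The level with the changed basis set has a reaction energy of -24.9 kcal/mol at B3LYP-D3(BJ)/def2-TZVP//B3LYP-D3(BJ)/def2-SVP in the gas phase, in electronic energy, between the separate, relaxed molecules of the two sides. The other functional has, in its first single point, a reaction energy of -48.9 kcal/mol at M06-2X/6-31G(d)//B3LYP-D3(BJ)/def2-SVP in the gas phase, in electronic energy, between the separate, relaxed molecules of the two sides. Its second single point has a reaction energy of -35.3 kcal/mol at M06-2X/def2-TZVP//B3LYP-D3(BJ)/def2-SVP in the gas phase, in electronic energy, between the separate, relaxed molecules of the two sides.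

Last, the barrier against the geometry's own level, in the same order. What does the dispersion term do? At B3LYP-D3(BJ)/def2-SVP, in electronic energy, the D3(BJ) dispersion term lowers the barrier, counted from the separated molecules, by 12.0 kcal/mol. What lies between the two levels that carry that term? From B3LYP-D3(BJ)/def2-SVP to B3LYP-D3(BJ)/def2-TZVP//B3LYP-D3(BJ)/def2-SVP the barrier, counted from the separated molecules, rises by 9.6 kcal/mol; both barriers are in electronic energy in the gas phase. And the two single points with the other functional? From B3LYP-D3(BJ)/def2-SVP to M06-2X/6-31G(d)//B3LYP-D3(BJ)/def2-SVP the barrier, counted from the separated molecules, rises by 5.6 kcal/mol; both barriers are in electronic energy in the gas phase. For the second of them, from B3LYP-D3(BJ)/def2-SVP to M06-2X/def2-TZVP//B3LYP-D3(BJ)/def2-SVP the barrier, counted from the separated molecules, rises by 13.3 kcal/mol; both barriers are in electronic energy in the gas phase.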